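`C[CH:4]=[C:1]=O.FC(F)[CH:8]=[O:6]>>C[C@@H:4]1[C:1](=O)[O:6][C@H:8]1C(F)F`

`O=[C:1]=[CH:4]F.FC(F)[CH:8]=[O:6]>>O=[C:1]1[C@H:4](F)[C@@H:8](C(F)F)[O:6]1`

Each of the two reactions drawn here, read from left to right, is a [2+2] cycloaddition of a ketene with a carbonyl compound to a beta-lactone.

The single change is the group on C4 of the ketene: a methyl group in the methyl member, a fluorine atom in the fluoro member. C4 is a reacting atom that gains a bond, so the changed group sits directly on a reacting atom. The ketene's other carbon, C1, carries the ketene oxygen. The partner in both members is the same aldehyde, with C8 as its carbonyl carbon, O6 as its carbonyl oxygen and a difluoromethyl group on C8. In both members C4-C8 forms and C1-O6 forms. C4-C1 drops to a single bond, and C8-O6 drops to a single bond. No bond breaks as drawn: each of those double bonds keeps a single bond. Each product is a four-membered ring of three carbons and one oxygen, with a carbonyl group on the ring. The ring carbon next to the carbonyl carries the methyl group or the fluorine atom, and the ring carbon bonded to the ring oxygen carries the difluoromethyl group.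

The geometries come from the gas phase for both media; the kind of energy and the level stay the same throughout: electronic energy, at B3LYP-D3(BJ)/def2-SVP; a gap is called only where it is larger than 1.0 kcal/mol; both members' barriers are counted from the separated molecules.

In the gas phase one finds a barrier of 17.6 kcal/mol for the methyl member and of 7.1 kcal/mol for the fluoro member; the gap is 10.5 kcal/mol, and the lower barrier is the fluoro member's.

In a conductor-like polarizable continuum model of toluene, the methyl member has a barrier of 17.4 kcal/mol and the fluoro member one of 7.6 kcal/mol: the fluoro member has the lower barrier, by 9.8 kcal/mol.

Going from the gas phase to the conductor-like model of toluene, the barrier of the methyl member moves by -0.2 kcal/mol, that of the fluoro member by +0.5 kcal/mol; the fluoro member's barrier less the methyl member's makes a gap of -10.5 kcal/mol before the change and of -9.8 kcal/mol after, a move of 0.7 kcal/mol.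

With 458 pairs of 356 reactions of this class counted, the median size of a barrier's move is 0.5 kcal/mol, that of a gap's move 0.3 kcal/mol; 0.7 kcal/mol or less is the move of eight gaps in ten; counted over the 335 pairs whose gap is called in the gas phase: the same order in the conductor-like model of toluene in 318, the other order in none, too close to call in 17; this pair is one of those counted.

For a further pair of this class, the gap in the gas phase stands for the gap in the conductor-like model of toluene, give or take 0.7 kcal/mol in eight cases of ten; the barriers themselves move somewhat further: 0.5 kcal/mol in the median against 0.3 kcal/mol, less than twice as far; how true the continuum model is lies outside these numbers.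

The gap of this pair moves by 0.7 kcal/mol, which lies within the 0.7 kcal/mol that covers eight cases of ten; the fluoro member has the lower barrier in the gas phase and in the conductor-like model of toluene alike: the order holds.

How often such an estimate holds was counted on some computed cases of the class; for further cases it may hold less often.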